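The problem as it is set concerns the step `N[CH:4]([OH:7])/[CH:6]=[CH:3]\O>>N/[CH:4]=[CH:6]\[CH:3](O)[OH:7]`, in which a hydroxyl group changes its carbon within one molecule. How high is the barrier above the reactant, and what is the reaction energy? The convention of the answer is the following. The RGD1 data set gives the saddle point and the energies: electronic energies at B3LYP-D3/TZVP in the gas phase, each side as the set optimised it. Ours, on the set's geometries, are the bond orders (Wiberg, IAO basis) and the IAO charges, at B3LYP-D3(BJ)/def2-SVP. The set assigned the saddle point to this reaction with a trained classifier, and it reports no path followed from it at a DFT level.

The solution begins with the drawn structures. In the reactant O7 is bonded to C4, the carbon that also bears the amino group, and C6 is joined to C3 by a double bond. In the product O7 is bonded to C3, which then bears two hydroxyl groups, and the double bond lies between C4 and C6. So C3-O7 forms and C4-O7 breaks, C3-C6 drops to a single bond, and C6-C4 rises to a double bond. The reacting atoms C4, C6, C3 and O7 form a ring of four atoms at the transition state.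

The forecaster pictured a hydroxide-like oxygen bridging the two ends of a cation-like three-carbon fragment. It reasoned that the amino group and the hydroxyl group would each take up positive charge, so the barrier should be reduced by them. The forecaster thought that the barrier would remain high because the oxygen would carry negative charge with no partner. It expected the oxygen about equally distant from both carbons, with the breaking bond expected slightly shorter than the forming one.

For the geometry, the calculation gives C3-O7 at 2.37 Å and C4-O7 at 2.42 Å at the transition state. On the forming bond: the forecast of 2.05 Å for C3-O7 is 0.32 Å shorter than the calculated value. On the breaking bond: the forecast of 1.97 Å for C4-O7 is 0.45 Å shorter than the calculated value. The charges at the bridge are given as O7 with a charge of -0.86 e and C4 with a charge of 0.12 e.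

For the climb, the calculation gives a barrier above the reactant that comes to 47.8 kcal/mol. On this energy: the blind forecast of 42.0 kcal/mol for the barrier lies 5.8 kcal/mol under the calculated value. Between the two sides the calculation gives a reaction energy of -9.2 kcal/mol. The back reaction has a 57.0 kcal/mol reverse barrier above the product.

Answer: a barrier of 47.8 kcal/mol above the reactant at B3LYP-D3/TZVP; a reaction energy of -9.2 kcal/mol at B3LYP-D3/TZVP.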